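How high is the barrier of this step, and how far from the calculation did a forecast from the structures alone land?

Let us begin with what the forecaster could see, and what not. The forecaster saw the drawn structures and the bonds that change, and it saw no number of the calculation. You can look at the same drawing, so here is the reaction as drawn: `[Cl:8][c:2]1c2cc(c(cc2n(C)c1-c1cccs1)C#N)C#N.c1(F)cc[c:7]([O-:3])cc1>>C(#N)c1c(C#N)cc2c(n(C)c(-c3cccs3)[c:2]2[O:3][c:7]2ccc(cc2)F)c1.[Cl-:8]`.

What happens here is an attack of an anionic nucleophile at an aromatic carbon that carries a halogen.

Read the structures slowly. In the substrate, C2 is bonded to Cl8 and stands in the five-membered ring, next to the carbon that bears the thienyl group. The ring nitrogen carries a methyl group, and two cyano groups stand on the six-membered ring. In the 4-fluorophenoxide, O3 carries the negative charge and is bonded to C7. As drawn, C2-O3 forms and C2-Cl8 breaks. The second product is chloride.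

Now follow the forecaster's thinking. The forecaster reasoned that C2 would be a poor electrophile because the ring nitrogen would push density toward it. It reasoned that the two cyano groups would help mostly through induction. It expected a single displacement with chloride departing as the oxygen arrives. It reasoned that chloride would be a good leaving group but that the phenoxide would be a stabilised nucleophile. The forecaster thought that the binding between the two partners would be lost at the transition state, and that this loss should add to the cost. The forecaster pictured a transition state with the carbon-oxygen bond largely formed and the carbon-chlorine bond stretched moderately. It guessed a value for the barrier and for each of the two lengths.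

Now we can turn to the calculation.

Behind both geometries and energies stands OrbMol v2 (a neural network potential).

Barriers count from the complex of both partners, in gas-phase free energy (Grimme's treatment of low modes, 298 K, 1 atm), if nothing else is said.

For the height, this step has a barrier that comes to 33.0 kcal/mol. The barrier rests on one initial conformer.

The blind guess of 25.0 kcal/mol for the barrier lies 8.0 kcal/mol under the calculated value.

For the step as a whole, the calculation returns a -17.8 kcal/mol reaction energy from one end of the path to the other, with the products still together as one complex.

Next, look at the bonds themselves. GFN2-xTB yielded both the charges and the Wiberg bond orders. The saddle point shows a C2-O3 bond order of 0.64 in the transition state, a C2-Cl8 bond order of 0.84 and a C7-O3 bond order of 1.12. On the charges of the two partners, the 4-fluorophenoxide has given up charge at the saddle point, and the substrate has taken up charge at the transition state.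

Lengths come last, and the new bond comes before the other. The product has C2-O3 measuring 1.37 Å at the end of the path, and the saddle point has C2-O3 measuring 1.67 Å at the saddle point.

The guess of 1.85 Å for C2-O3 is 0.18 Å longer than the calculated value.

On the chlorine side, the reactant has a C2-Cl8 distance of 1.72 Å at the start of the path, and the saddle point has C2-Cl8 at 1.85 Å at the saddle point.

The forecast of 2.20 Å for C2-Cl8 is 0.35 Å longer than the calculated value. The potential approximates ωB97M-V with def2-TZVPD. A shift fitted to DFT on steps of this kind lowered the energy of the saddle point by three tenths of a kcal/mol.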